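`C[N-:1][N+:7]#[C:6]C(F)(F)F.CO[C:9]#[CH:2]>>CO[c:9]1[c:6](C(F)(F)F)[n:7][n:1](C)[cH:2]1`

`C[N-:1][N+:7]#[C:6]c1ccc(F)cc1.CO[C:9]#[CH:2]>>CO[c:9]1[c:6](-c2ccc(F)cc2)[n:7][n:1](C)[cH:2]1`

Read from left to right, both reactions drawn here are of one class: each is a 1,3-dipolar cycloaddition of a nitrile imine to an alkyne.

In both the trifluoromethyl member and the 4-fluorophenyl member the alkyne is the same small molecule, methoxyacetylene: a methoxy group on C9, a hydrogen on C2, and a triple bond between those two carbons. The other partner has the same core in both members, a nitrile imine chain of three atoms: C6, N7 and N1. N1 carries a methyl group and the formal negative charge, N7 carries the formal positive charge, and C6 is triple-bonded to N7. The two ends of that chain, C6 and N1, are the atoms that meet the alkyne. C6-C9 forms and N1-C2 forms, and these are the two new bonds in both members. Nothing breaks in the drawing: N1 stays attached to N7, N7 to C6 and C9 to C2, and all of these end up as ring bonds.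

The one group that differs is the one on C6, an atom that takes part in a new bond. In the trifluoromethyl member that group is a carbon bearing three fluorines, attached to C6 through that carbon. In the 4-fluorophenyl member it is a benzene ring attached to C6 through one ring carbon, with a fluorine on the ring carbon para to that attachment. Each product is a pyrazole, a ring of five atoms: N1, N7, C6, C9 and C2. N1 keeps its methyl group, C9 its methoxy group and C2 its hydrogen, and C6 holds the trifluoromethyl group or the 4-fluorophenyl group.

The kind of energy and the medium stay the same throughout: electronic energy, in the gas phase; both members' barriers are counted from the separated molecules; gaps of 1.0 kcal/mol or less are left uncalled; both levels are asked on one set of geometries, optimised at B3LYP-D3(BJ)/def2-SVP. At B3LYP-D3(BJ)/def2-SVP, the trifluoromethyl member has a barrier of 4.9 kcal/mol and the 4-fluorophenyl member one of 3.1 kcal/mol, a gap of 1.8 kcal/mol with the 4-fluorophenyl member as the lower. At B3LYP-D3(BJ)/def2-TZVP one finds a barrier of 7.9 kcal/mol for the trifluoromethyl member and of 6.0 kcal/mol for the 4-fluorophenyl member: the 4-fluorophenyl member has the lower one, by 1.9 kcal/mol. Between B3LYP-D3(BJ)/def2-SVP and B3LYP-D3(BJ)/def2-TZVP the two barriers move by +3.0 kcal/mol (the trifluoromethyl member) and +2.9 kcal/mol (the 4-fluorophenyl member); the gap, the 4-fluorophenyl member's barrier less the trifluoromethyl member's, goes from -1.8 kcal/mol to -1.9 kcal/mol: a move of 0.1 kcal/mol. For the 35 pairs counted in this class, which 56 reactions make up, barriers move by 2.4 kcal/mol in the median, gaps by 0.3 kcal/mol, each taken without its sign; in eight of ten pairs the gap moves by 0.7 kcal/mol at most; among the 20 pairs with a called gap at B3LYP-D3(BJ)/def2-SVP the order is the same at B3LYP-D3(BJ)/def2-TZVP for 16, the other way round for none and too close to call for 4; this pair is among those counted. Should a further pair of this class come up, the estimate of the gap at B3LYP-D3(BJ)/def2-TZVP is the gap at B3LYP-D3(BJ)/def2-SVP, to within 0.7 kcal/mol in eight cases of ten; against a gap's 0.3 kcal/mol, a barrier's own median move is 2.4 kcal/mol: twice as much or more; the 0.7 kcal/mol comes from the spread of the gaps' moves and holds nothing of the error of either level. This pair's gap moves by 0.1 kcal/mol, within the 0.7 kcal/mol that eight of ten keep; and the order stands: the lower barrier is the 4-fluorophenyl member's at B3LYP-D3(BJ)/def2-SVP and at B3LYP-D3(BJ)/def2-TZVP.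

How often such an estimate holds was counted on some computed cases of the class; for further cases it may hold less often.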